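`CS[C:1](=[S:2])[O:7][C@H:4](C(C)=O)[CH2:9]c1ccccc1>>CS[C:1]([SH:2])=[O:7].CC(=O)/[CH:4]=[CH:9]\c1ccccc1`

`CS[C:1](=[S:2])[O:7][C@H:4](C(C)=O)[CH2:9]C(C)C>>CS[C:1]([SH:2])=[O:7].CC(=O)/[CH:4]=[CH:9]\C(C)C`

As drawn, from left to right, either reaction is a Chugaev elimination.

One group is swapped between the two starting materials: C9 carries a phenyl ring in the phenyl member and an isopropyl group in the isopropyl member. Everything else in the drawings is the same. Each molecule is the methyl xanthate of a secondary alcohol: C1 carries a methylthio group, the thiocarbonyl sulfur S2 and the oxygen O7, and O7 is bonded to C4. C4 bears one hydrogen, an acetyl group and C9. C9 is a methylene carbon, with H9 as one of its two hydrogens. At the transition state the reacting atoms S2, C1, O7, C4, C9 and H9 form a ring of six atoms. In both reactions H9-S2 forms, H9-C9 breaks and C4-O7 breaks. C9-C4 rises to a double bond, O7-C1 rises to a double bond, and C1-S2 drops to a single bond. The changed group is bonded directly to C9, an atom that loses a bond, and stands outside the ring of reacting atoms. Each reaction gives two products. One is common to both members: C1 now holds the methylthio group, the carbonyl oxygen O7 and a thiol group made of S2 and the former H9. The other is an unsaturated ketone with a double bond between C4 and C9, the acetyl group on C4 and the changed group on C9, drawn cis to each other.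

Electronic energy and the gas phase apply to every barrier here; both levels use one set of geometries, optimised at B3LYP-D3(BJ)/def2-SVP; a gap is called only where it is larger than 1.0 kcal/mol; both members' barriers are counted from the reactant at its lowest located minimum.

At M06-2X/def2-TZVP one finds a barrier of 52.4 kcal/mol for the phenyl member and of 45.5 kcal/mol for the isopropyl member; the gap is 6.9 kcal/mol, and the lower barrier is the isopropyl member's.

The phenyl member's barrier stands at 51.0 kcal/mol and the isopropyl member's at 44.3 kcal/mol at ωB97M-V/def2-TZVP; the isopropyl member's is the lower by 6.7 kcal/mol.

From M06-2X/def2-TZVP to ωB97M-V/def2-TZVP the phenyl member's barrier moves by -1.4 kcal/mol and the isopropyl member's by -1.2 kcal/mol; the gap, the isopropyl member's barrier less the phenyl member's, goes from -6.9 kcal/mol to -6.7 kcal/mol: a move of 0.2 kcal/mol.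

Across 74 counted pairs of 90 reactions in this class, a single barrier moves by a median of 1.7 kcal/mol, the gap of a pair by a median of 0.3 kcal/mol, signs left aside; eight of ten gaps stay within 0.5 kcal/mol; the order that is called at M06-2X/def2-TZVP, in 55 pairs, stands at ωB97M-V/def2-TZVP in 51, is turned round in none and is too close to call in 4; the count takes in this pair too.

Turning to a further pair of the class, the gap at M06-2X/def2-TZVP carries over to ωB97M-V/def2-TZVP as it is, within 0.5 kcal/mol in eight cases of ten; the barriers themselves move at least twice as far: 1.7 kcal/mol in the median against 0.3 kcal/mol; the 0.5 kcal/mol comes from the spread of the gaps' moves and says nothing of the error of either level.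

This pair's own move of the gap, 0.2 kcal/mol, lies within the 0.5 kcal/mol that covers eight cases of ten; the order of the two holds, with the isopropyl member the lower at M06-2X/def2-TZVP as at ωB97M-V/def2-TZVP.

How often such an estimate holds was counted on some computed cases of the class; for further cases it may hold less often.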